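The bonds to be made and broken stand in the labels of the reaction as drawn: `O=[C:4]([CH:6]=[N+:8]=[N-:7])[CH2:2]COc1ccccc1>>[N:7]#[N:8].O=[C:4]=[CH:6][CH2:2]COc1ccccc1`. The step drawn here, read from left to right, is a Wolff rearrangement. The new bond is C2-C6, and two bonds, C2-C4 and C6-N8, break. The reactant, `[N-:7]=[N+:8]=[CH:6][C:4](=O)[CH2:2]COc1ccccc1`, is a neutral diazo ketone. C4 is its carbonyl carbon: it carries the oxygen atom by a double bond and has single bonds to C2 and to C6. C6 carries one hydrogen atom and is joined by a double bond to N8. N8 bears a formal positive charge, and N7, the terminal nitrogen atom, bears a formal negative charge; as drawn, a double bond joins these two atoms. C2 is a methylene carbon. Its other carbon neighbour is an unlabelled methylene group, which is bonded to the oxygen atom of a phenoxy group with its six-membered phenyl ring. No bond of that unlabelled methylene group or of the phenoxy group changes. The reactant holds all the atoms of both products, and the scheme draws no other reagent. C2 keeps its two hydrogen atoms and its unlabelled neighbour, and it exchanges C4 for C6 as a bonded partner. Loss of C6-N8 releases the two nitrogen atoms from the carbon chain, and N8-N7 rises to a triple bond in `N#N`, a free molecule of dinitrogen with no formal charges. C4-C6 rises to a double bond in the organic product, `O=[C:4]=[CH:6][CH2:2]COc1ccccc1`, a ketene: C4 bears the oxygen atom and C6 by two double bonds, and C6 bears its hydrogen atom and C2. Both barriers count from the reactant at its lowest located minimum, at B3LYP-D3(BJ)/def2-SVP in the gas phase, with geometries and harmonic frequencies of that level; in this class one molecule passes through the saddle point. Added here is the change in zero-point energy, the energy that a molecule's vibrations keep even at absolute zero. The barrier goes from 44.9 kcal/mol in electronic energy to 41.2 kcal/mol with zero-point energy: by -3.7 kcal/mol. Over 104 counted reactions of the class: a median of -3.6 kcal/mol, -3.9 kcal/mol to -3.3 kcal/mol for four in five. Taking 3.6 kcal/mol off the electronic barrier of each of these reactions gave the one with zero-point energy to within 0.3 kcal/mol in at least four cases in five: the margin to keep. For this reaction the median correction gives 41.3 kcal/mol, the computed barrier 41.2 kcal/mol: a gap of 0.1 kcal/mol, inside the margin. This step's electronic barrier is better taken from ωB97M-V/def2-TZVP, which on the same geometries gives 33.5 kcal/mol.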